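Student: When somebody quotes "the barrier" for this cycloaddition, which number do they mean?

Tutor: Start with the structures. In `[CH:4]#[N+:3][CH2-:6]` the nitrogen N3 carries a formal positive charge and sits between C4 and the methylene carbon C6, which carries the formal negative charge. In `CC/[CH:2]=[CH:8]/C=O` the alkene carbon C2 bears an ethyl group and C8 bears the formyl group. The product `CC[C@@H:2]1[CH2:6][N:3]=[CH:4][C@H:8]1C=O` contains a five-membered ring. C4-C8 forms and C6-C2 forms, C4-N3 drops from a triple to a double bond, and C8-C2 drops to a single bond.

From the structures alone, the forecaster reasoned that the negatively charged carbon of the ylide would seek the alkene carbon remote from the aldehyde. It reasoned that the formyl group should polarise the alkene in the helpful direction. The forecaster argued that an ylide without substituents should be very reactive, so that the climb should lie at the gentle end for this reaction type. The forecaster expected much energy to be released, since it thought that pi bonds of an unstabilised dipole would be traded for sigma bonds.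

Now a convention is needed: the level is ωB97M-V/def2-TZVP//B3LYP-D3(BJ)/def2-SVP in the gas phase and the energies are given in electronic energy, unless something else is named; a barrier is counted from the separated molecules. The saddle point, in which the formyl group is s-trans to the reacting C8-C2 double bond, has a barrier in electronic energy above the separated molecules at ωB97M-V/def2-TZVP//B3LYP-D3(BJ)/def2-SVP in the gas phase that comes to 5.5 kcal/mol. On that climb, the blind forecast of 7.0 kcal/mol for the barrier in electronic energy above the separated molecules at ωB97M-V/def2-TZVP//B3LYP-D3(BJ)/def2-SVP in the gas phase was 1.5 kcal/mol too high, which counts as a hit. The calculation also finds a -71.1 kcal/mol reaction energy in electronic energy between the separate, relaxed molecules of the two sides at ωB97M-V/def2-TZVP//B3LYP-D3(BJ)/def2-SVP in the gas phase. The blind forecast of -58.0 kcal/mol for the reaction energy in electronic energy between the separate, relaxed molecules of the two sides at ωB97M-V/def2-TZVP//B3LYP-D3(BJ)/def2-SVP in the gas phase was 13.1 kcal/mol too high.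

Next, change the kind of energy while keeping the same saddle point. With vibrations at their lowest level included, going from electronic energy to electronic energy with zero-point energy at B3LYP-D3(BJ)/def2-SVP in the gas phase raises the barrier, counted from the separated molecules, by 1.4 kcal/mol. As for the enthalpy, going from electronic energy to enthalpy at B3LYP-D3(BJ)/def2-SVP in the gas phase moves the barrier, counted from the separated molecules, by 0.8 kcal/mol, which counts as about the same. Then comes the thermal quantity that includes entropy: going from electronic energy to free energy (harmonic, 1 atm) at B3LYP-D3(BJ)/def2-SVP in the gas phase raises the barrier, counted from the separated molecules, by 12.9 kcal/mol. The treatment of low modes after Grimme lets each vibration's entropy lie between that of a harmonic oscillator and that of a free rotor, closer to the rotor the softer the vibration, while zero-point energy and enthalpy stay harmonic. Handled that way, the step shows a barrier in free energy (low modes after Grimme, 1 atm) above the separated molecules at ωB97M-V/def2-TZVP//B3LYP-D3(BJ)/def2-SVP in the gas phase that comes to 18.9 kcal/mol. With the other standard state it is a barrier in free energy (low modes after Grimme, 1 M) above the separated molecules at ωB97M-V/def2-TZVP//B3LYP-D3(BJ)/def2-SVP in the gas phase that comes to 17.0 kcal/mol.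

Finally, keep the geometries and exchange the method: with the saddle point and the minima on both sides kept as optimised at B3LYP-D3(BJ)/def2-SVP, the barrier in electronic energy above the separated molecules in the gas phase comes to 2.8 kcal/mol at B3LYP-D3(BJ)/def2-SVP, 2.9 kcal/mol at M06-2X/6-31G(d), 5.2 kcal/mol at ωB97X-D/def2-SVP, 6.7 kcal/mol at ωB97X-D/def2-TZVP and 5.5 kcal/mol at ωB97M-V/def2-TZVP.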